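`c1cc([C:5](=[CH2:8])/[CH:2]=[CH:1]\[CH3:3])ccn1`

A pyridine ring sits on C5 of the reactant, joined through the ring carbon opposite the nitrogen, in the reaction `c1cc([C:5](=[CH2:8])/[CH:2]=[CH:1]\[CH3:3])ccn1>>c1cc(/[C:5]([CH3:8])=[CH:2]/[CH:1]=[CH2:3])ccn1`. As drawn, from left to right, this step is a [1,5]-sigmatropic hydrogen shift.

What does each reacting atom bear in the reactant? C5 bears the pyridine ring and is bonded to C2 and, by a double bond, to C8. C8 is a methylene end with two hydrogens and no other group. C2 and C1 bear one hydrogen each. C3 is a methyl group on C1, and H3 is one of its three hydrogens. As drawn, C3 and C5 stand cis across the double bond C1-C2.

How are these atoms linked? Five carbons stand in a row: C3, C1, C2, C5, C8. The reactant is a conjugated diene, with a methyl group at one end of the row and a methylene end at the other. The pyridine ring is the one group other than hydrogen on the inner atoms of the row. That ring has six atoms, five carbons and one nitrogen. Neither side of the reaction carries a formal charge.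

Which bonds change? H3-C3 breaks and H3-C8 forms in the same step. C3-C1 rises to a double bond, and C2-C5 rises to a double bond. C1-C2 drops to a single bond, and C5-C8 drops to a single bond. None of the bonds in the pyridine ring changes.

What is new in the product? C8 is now a methyl group and C3 a methylene end. The pyridine ring stands on the new double bond C2-C5, with C8 and C1 cis across it as drawn.

Both barriers count from the reactant at its lowest located minimum, at B3LYP-D3(BJ)/def2-SVP, with geometries and harmonic frequencies of that level, as an ideal gas at 298.15 K and 1 atm; in this class one molecule passes through the saddle point. The Gibbs free energy of activation is the electronic barrier plus the changes in zero-point energy and thermal enthalpy, plus the entropy term, which is minus the temperature times the change in entropy. The barrier goes from 32.6 kcal/mol in electronic energy to 31.1 kcal/mol in free energy: by -1.5 kcal/mol. In the 610 reactions counted for this class the median correction is -1.9 kcal/mol, four in five from -2.9 kcal/mol to -1.1 kcal/mol; here it lies inside that range. A margin of 1.0 kcal/mol around the electronic barrier less 1.9 kcal/mol took in at least four in five of these reactions: keep it for a further reaction. What the median correction gives here, 30.7 kcal/mol, misses the computed 31.1 kcal/mol by 0.4 kcal/mol: inside the margin.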